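`C/[N:8]=[CH:1]/[C:2](C)=[CH:4]\[O:6][SiH:9](C)C>>C[N:8](/[CH:1]=[C:2](/C)[CH:4]=[O:6])[SiH:9](C)C`

`C/[N:8]=[CH:1]/[C:2](CC#N)=[CH:4]\[O:6][SiH:9](C)C>>C[N:8](/[CH:1]=[C:2](/CC#N)[CH:4]=[O:6])[SiH:9](C)C`

One class holds both reactions shown: taken from left to right as drawn, either one is a 1,5-shift of a silyl group from oxygen to nitrogen.

The single change between the two structures is the group on C2: the methyl member has a methyl group there, the cyanomethyl member a cyanomethyl group. On the left-hand side of each reaction stands an open chain of N8, C1, C2, C4 and O6. N8 bears a methyl group and is doubly bonded to C1, C2 is doubly bonded to C4, and O6 carries the dimethylsilyl group through Si9. On the right-hand side stands an aldehyde, with C4 and O6 as its carbonyl group, and N8 is an amine nitrogen bearing the dimethylsilyl group. In both members N8-Si9 forms and O6-Si9 breaks. C1-C2 rises to a double bond and C4-O6 rises to a double bond; N8-C1 drops to a single bond and C2-C4 drops to a single bond. On each side the changed group stands on C2, an atom of C1-C2 and C2-C4, and C2 lies two bonds from N8 and two bonds from O6. In the cyanomethyl member, the methylene carbon stands next to C2, and the cyano group stands beyond it.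

The four numbers rest on the structures optimised in the gas phase; lower means more negative or less positive, and a lower member is named only where the two differ by more than 1.0 kcal/mol; the reaction energies compared are electronic ones, from the single level B3LYP-D3(BJ)/def2-SVP; for both members the reaction energy is taken between the reactant and the product, each at its lowest located minimum, right-hand side less left-hand side.

The methyl member's reaction energy in the gas phase amounts to 0.9 kcal/mol, the cyanomethyl member's to 1.9 kcal/mol, 1.0 kcal/mol from each other: no lower member is named.

In a conductor-like polarizable continuum model of acetonitrile, 1.7 kcal/mol is computed as the reaction energy of the methyl member, -0.6 kcal/mol as that of the cyanomethyl member: a difference of 2.3 kcal/mol, and the cyanomethyl member lies lower.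

On paper, the cyanomethyl member's reaction forwards and the methyl member's backwards add up to an exchange, whose energy is the cyanomethyl member's reaction energy less the methyl member's.

The shifts from the gas phase to the conductor-like model of acetonitrile are +0.8 kcal/mol (the methyl member) and -2.5 kcal/mol (the cyanomethyl member); with its sign, the difference is +1.0 kcal/mol before and -2.3 kcal/mol after the change, 3.3 kcal/mol apart.

Within the class (32 counted pairs from 35 reactions), the median shift of a reaction energy is 1.1 kcal/mol in size, the median change of a difference 0.7 kcal/mol; eight in ten differences change by 1.5 kcal/mol or less; a lower member is named in the gas phase in 20 pairs; in the conductor-like model of acetonitrile that member stays lower in 17, gives way in none, and the call is too close in 3; the pairs counted for the class include this pair.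

Looking ahead to the next pair of this class, estimate the difference in the conductor-like model of acetonitrile by the one in the gas phase; eight times out of ten the two lie within 1.5 kcal/mol; the ranking is kept in 17 of 20 ranked pairs; one reaction energy alone shifts by 1.1 kcal/mol in the median, more than the 0.7 kcal/mol of a difference but short of double; the counts compare one setting with the other and give no verdict on the continuum model.

In this pair the difference changes by 3.3 kcal/mol, outside the rule's 1.5 kcal/mol; and a ranking is possible in the conductor-like model of acetonitrile (the cyanomethyl member lower) but not in the gas phase.

How often such an estimate holds was counted on some computed cases of the class; for further cases it may hold less often.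

On the same geometries the more reliable ωB97M-V/def2-TZVP gives gas-phase reaction energies of +4.4 kcal/mol for the methyl member and +5.0 kcal/mol for the cyanomethyl member. In acetonitrile that makes +2.5 kcal/mol for the cyanomethyl member, which is uphill, not downhill.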